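Which bonds are made and broken in the step `C[C:4]1=[C:1](c2ccncc2)[N:6](C)[C:9](=[O:3])[C:7]1=O>>C[C:4](/[C:1](c1ccncc1)=[N:6]/C)=[C:7]=O.[C-:9]#[O+:3]`, and what barrier does the calculation give for it?

The step drawn here, read from left to right, is a loss of carbon monoxide from a pyrrole-2,3-dione to an imidoylketene.

Two bonds have to break, N6-C9 and C9-C7, and no bond has to be made between atoms that stand apart in the reactant. The reactant `C[C:4]1=[C:1](c2ccncc2)[N:6](C)[C:9](=[O:3])[C:7]1=O` is a five-membered ring of one nitrogen and four carbons, running C4, C1, N6, C9, C7 and back to C4. C4-C1 is the double bond of the ring. C4 bears a methyl group. C1 bears the pyridyl group, joined through the ring carbon opposite the pyridine nitrogen. N6 bears a second methyl group and is the nitrogen of an amide, whose carbonyl carbon is C9, double-bonded to O3. C9 has no substituent beyond N6, C7 and O3. C7 is a ketone carbonyl carbon, next to C9 in the ring and bonded to C4.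

The products are `C/[N:6]=[C:1](/[C:4](C)=[C:7]=O)c1ccncc1` and `[C-:9]#[O+:3]`. The ring is gone in the open chain `C/[N:6]=[C:1](/[C:4](C)=[C:7]=O)c1ccncc1`. N6-C1 rises to a double bond, which makes N6 an imine nitrogen with its methyl group as its one substituent beyond C1. C7-C4 rises to a double bond, and with its oxygen C7 is now the central carbon of the ketene unit. C4-C1 drops to a single bond, the link between the imine carbon and the ketene. In `[C-:9]#[O+:3]`, C9-O3 rises to a triple bond, drawn with a formal negative charge on C9 and a formal positive charge on O3.

Counted from the reactant at its lowest located minimum: electronic energies, gas phase, geometries from B3LYP-D3(BJ)/def2-SVP throughout.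

-0.6 kcal/mol: by so much this step's barrier moves from B3LYP/def2-SVP, 50.6 kcal/mol, to B3LYP-D3(BJ)/def2-SVP, 50.0 kcal/mol.

For that change the class's median is -0.6 kcal/mol over 125 steps computed alike; eight of ten lie between -1.1 kcal/mol and -0.2 kcal/mol; this step lies inside that span.

In eight of ten or more of these steps the class's median, added to the barrier at B3LYP/def2-SVP, gave the barrier at B3LYP-D3(BJ)/def2-SVP to within 0.5 kcal/mol: on a next step of the class computed alike allow for that much.

For this step too the sum came within the allowance: 50.0 kcal/mol, 0.0 kcal/mol from its barrier at B3LYP-D3(BJ)/def2-SVP; without the median added the miss is 0.6 kcal/mol; this step is one of the 125 steps counted.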